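Notes to self, on what "the barrier" means for this one. Read the drawing before anything else: `CC[C:2]#[N+:1][CH2-:3].C[C:9](C)=[N:7]CC#N>>CC[C:2]1=[N:1][CH2:3][N:7](CC#N)[C:9]1(C)C`. On the left, C2 carries an ethyl group and sits at the end of a triple bond to N1, N1 has the formal positive charge, and C3 is a methylene end with the formal negative charge. On the right, C9 carries two methyl groups and is double-bonded to N7, and N7 carries a cyanomethyl group. As drawn, from left to right, this step is a 1,3-dipolar cycloaddition of a nitrile ylide to an imine. Two bonds form, C2-C9 and C3-N7. C9-N7 drops to a single bond, and C2-N1 drops from a triple to a double bond. The product `CCC1=NCN(CC#N)C1(C)C` has a five-membered ring.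

Open questions: how high is the barrier of this step, and which number do I write down when somebody asks for it? Does that number stay put from one kind of energy to the next? Where does the step end up?

Convention for these notes: energies are given in electronic energy at ωB97M-V/def2-TZVP//B3LYP-D3(BJ)/def2-SVP in the gas phase and a barrier is counted from the separated molecules, unless something else is named. Starting from the bare electronic energy, this saddle point has a barrier that comes to 3.5 kcal/mol in electronic energy above the separated molecules at ωB97M-V/def2-TZVP//B3LYP-D3(BJ)/def2-SVP in the gas phase.

What happens once zero-point energy goes in? The same saddle point has a barrier that comes to 5.0 kcal/mol in electronic energy with zero-point energy above the separated molecules at ωB97M-V/def2-TZVP//B3LYP-D3(BJ)/def2-SVP in the gas phase. Written as a shift, at B3LYP-D3(BJ)/def2-SVP in the gas phase, electronic energy with zero-point energy in place of electronic energy raises the barrier, counted from the separated molecules, by 1.5 kcal/mol.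

Enthalpy is the next kind, and there I note a barrier that comes to 4.4 kcal/mol in enthalpy above the separated molecules at ωB97M-V/def2-TZVP//B3LYP-D3(BJ)/def2-SVP in the gas phase. Written as a shift, at B3LYP-D3(BJ)/def2-SVP in the gas phase, enthalpy in place of electronic energy moves the barrier, counted from the separated molecules, by 0.9 kcal/mol: the two values count as about the same.

And free energy? The harmonic treatment gives a barrier that comes to 18.3 kcal/mol in free energy (harmonic, 1 atm) above the separated molecules at ωB97M-V/def2-TZVP//B3LYP-D3(BJ)/def2-SVP in the gas phase. As a shift, at B3LYP-D3(BJ)/def2-SVP in the gas phase, free energy (harmonic, 1 atm) in place of electronic energy raises the barrier, counted from the separated molecules, by 14.8 kcal/mol.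

Now the low modes. In Grimme's treatment each vibration gets an entropy between that of a harmonic oscillator and that of a free rotor, the softer the vibration the closer to the rotor, while zero-point energy and enthalpy stay harmonic. With this treatment the saddle point has a barrier that comes to 18.9 kcal/mol in free energy (low modes after Grimme, 1 atm) above the separated molecules at ωB97M-V/def2-TZVP//B3LYP-D3(BJ)/def2-SVP in the gas phase.

Last item on the list: the standard state. Keeping the harmonic treatment, I write down a barrier that comes to 16.4 kcal/mol in free energy (harmonic, 1 M) above the separated molecules at ωB97M-V/def2-TZVP//B3LYP-D3(BJ)/def2-SVP in the gas phase. Keeping Grimme's treatment, the entry is a barrier that comes to 17.0 kcal/mol in free energy (low modes after Grimme, 1 M) above the separated molecules at ωB97M-V/def2-TZVP//B3LYP-D3(BJ)/def2-SVP in the gas phase.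

Where does the step lead?

The step has a reaction energy of -59.3 kcal/mol in electronic energy between the minima at the two ends of the path at ωB97M-V/def2-TZVP//B3LYP-D3(BJ)/def2-SVP in the gas phase. It also shows a reaction energy of -52.8 kcal/mol in electronic energy between the minima at the two ends of the path at B3LYP-D3(BJ)/def2-SVP in the gas phase.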